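`C=C/[CH:4]=[N+:6](/C)[O-:5].N#CC[C:7]#[CH:9]>>C=C[C@H:4]1[N:6](C)[O:5][C:7](CC#N)=[CH:9]1`

`C/[N+:6]([O-:5])=[CH:4]/C1CC1.N#CC[C:7]#[CH:9]>>C[N:6]1[O:5][C:7](CC#N)=[CH:9][C@@H:4]1C1CC1`

The two reactions drawn here belong to one class: read from left to right, each is a 1,3-dipolar cycloaddition of a nitrone to an alkyne.

The vinyl member and the cyclopropyl member differ in one group: the substituent on C4 of the nitrone is a vinyl group in the vinyl member and a cyclopropyl ring, joined through one of its carbons, in the cyclopropyl member. Everything else in the drawings is shared. In each nitrone, C4 carries one hydrogen and is double-bonded to N6; N6 bears a methyl group and a formal positive charge, and O5 bears a formal negative charge. The partner in both reactions is the same terminal alkyne: C9 carries hydrogen, and C7 carries a methylene carbon attached to a cyano group. Two bonds form, C4-C9 and O5-C7, and neither reaction breaks a bond outright. C4-N6 drops to a single bond, and C9-C7 goes from triple to double. The changed group stands directly on C4, an atom that gains a bond. Each product is a neutral five-membered ring running O5, N6, C4, C9, C7, with its double bond between C9 and C7 and with C4 now a stereocentre.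

Gaps of 1.0 kcal/mol or less are left uncalled; a barrier means, for both members, the height above the separated molecules; the numbers compared are electronic energies at B3LYP-D3(BJ)/def2-SVP; no structure is optimised anew in the solvent model: the geometries are the gas-phase ones. In the gas phase the calculation gives 7.8 kcal/mol for the vinyl member and 5.5 kcal/mol for the cyclopropyl member; the cyclopropyl member's is the lower by 2.3 kcal/mol. For the vinyl member the barrier in a conductor-like polarizable continuum model of acetonitrile is 12.5 kcal/mol, for the cyclopropyl member it is 10.4 kcal/mol; the gap is 2.1 kcal/mol, and the lower barrier is the cyclopropyl member's. Going from the gas phase to the conductor-like model of acetonitrile, the barrier of the vinyl member moves by +4.7 kcal/mol, that of the cyclopropyl member by +4.9 kcal/mol; with its sign, as the cyclopropyl member's barrier less the vinyl member's, the gap reads -2.3 kcal/mol and then -2.1 kcal/mol: a move of 0.2 kcal/mol. Among 266 counted pairs that 274 reactions of the class form, barriers move by 4.0 kcal/mol in the median, gaps by 0.4 kcal/mol, each taken without its sign; in eight of ten pairs the gap moves by 0.8 kcal/mol at most; of the 183 pairs whose gap is called in the gas phase, the order is kept in the conductor-like model of acetonitrile by 162, turned round by 1 and too close to call for 20; the count holds this pair too. As for a further pair of this class, the gap in the gas phase stands for the gap in the conductor-like model of acetonitrile, give or take 0.8 kcal/mol in eight cases of ten; the barriers themselves move at least twice as far: 4.0 kcal/mol in the median against 0.4 kcal/mol; these numbers leave aside how near the continuum model comes to the truth. For this pair the gap's move is 0.2 kcal/mol: within the 0.8 kcal/mol of eight in ten; the cyclopropyl member has the lower barrier in the gas phase and in the conductor-like model of acetonitrile alike: the order holds.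

How often such an estimate holds was counted on some computed cases of the class; for further cases it may hold less often.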